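What does it take to get from one end of this step to the other: `CC(=O)O/[C:7](=[CH:1]\CCC[CH:5]=[CH2:2])[CH:9]=[CH2:3]>>CC(=O)O[C:7]1=[CH:9][CH2:3][CH2:2][C@H:5]2CCC[C@@H:1]21`?

Let us begin with the bonds that have to be made and broken. Two bonds form, C1-C5 and C3-C2. No bond on the drawing breaks outright. What changes besides is the order of bonds already there: C1-C7, C9-C3 and C5-C2 each drop to a single bond, and C7-C9 rises to a double bond. The step drawn here, read from left to right, is an intramolecular Diels-Alder reaction.

Now read the open chain atom by atom. C1 is double-bonded to C7, C7 is singly bonded to C9, and C9 is double-bonded to C3, so those four carbons form one unbroken run of alternating bonds. C7 also carries the acetoxy group through its oxygen. From C1 a tether of three methylene groups leads to C5, and C5 is double-bonded to the terminal carbon C2. C3 is a terminal carbon too. So the ends that meet are C1 with C5, and C3 with C2.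

The drawn product has two rings, one six-membered and one five-membered, and they share one bond. C1-C5 is that shared bond. The ring double bond of the product is C7-C9, and the acetoxy group still stands on C7.

That is what the drawing tells us. For the rest we turn to the calculation, and we need its convention. Energies are given in electronic energy at B3LYP-D3(BJ)/def2-SVP in the gas phase, unless something else is named, and a barrier is counted from the minimum at the reactant end of the path. The bond orders are of Wiberg's kind, in the IAO basis.

Let us walk along the path, with an eye on the atom pairs C1-C5 and C3-C2. In the calculation, at 2% of the stretch of the path in which the bonds change the electronic energy at B3LYP-D3(BJ)/def2-SVP in the gas phase is 10.0 kcal/mol above the minimum at the reactant end of the path, with C1-C5 at 2.62 Å (bond order 0.06), C3-C2 at 2.73 Å (0.06).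

How high is the barrier for this step? The computed step has a barrier of 20.6 kcal/mol in electronic energy above the minimum at the reactant end of the path at B3LYP-D3(BJ)/def2-SVP in the gas phase. Right beside it stands a barrier of 25.3 kcal/mol in electronic energy above the minimum at the reactant end of the path at ωB97M-V/def2-TZVP//B3LYP-D3(BJ)/def2-SVP in the gas phase. The path has a single stage.

Where does the transition state lie? The transition state comes at 45% of the stretch of the path in which the bonds change. Judged by how far the bond changes have come, the transition state is early. At that saddle point the ring fusion is trans. Look once more at C1-C5 and C3-C2. Here, at 45% of the stretch of the path in which the bonds change the electronic energy at B3LYP-D3(BJ)/def2-SVP in the gas phase is 20.6 kcal/mol above the minimum at the reactant end of the path, with C1-C5 at 2.23 Å (bond order 0.34), C3-C2 at 2.24 Å (0.39).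

The point at 45% of that stretch is not the path's end: its energy stands 55.1 kcal/mol above the minimum at the product end of the path. The step has a -34.5 kcal/mol reaction energy in electronic energy between the minima at the two ends of the path at B3LYP-D3(BJ)/def2-SVP in the gas phase.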